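Bonds to make and break in `CO[B:5](OC)[CH2:6][C:8](C1CCCC1)=[O:1]>>CO[B:5](OC)[O:1][C:8](C1CCCC1)=[CH2:6]`: B5-O1 has to form and B5-C6 has to break. The step drawn here, read from left to right, is a 1,3-shift of boron from carbon to oxygen in an alpha-boryl ketone.

Start with the left side as drawn. The reactant is a neutral ketone with no formal charge on any atom. B5 is three-coordinate: it holds two methoxy groups through their oxygens, and its third bond goes to the methylene carbon C6. C6 bears two hydrogens and links B5 to the carbonyl carbon C8. C8 is double-bonded to O1 and carries a cyclopentyl group. That ring has five saturated carbons and is drawn the same on both sides. O1 is the carbonyl oxygen, bonded to C8 alone, with no bond to boron in the reactant. The reacting atoms make a chain of four, running B5, C6, C8, O1, with boron at one end and oxygen at the other.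

Reactant and product are isomers: no atom enters or leaves, and no hydrogen shifts. The two methoxy groups stay on B5, and the two hydrogens stay on C6. Besides the two boron bonds, C6-C8 rises to a double bond and C8-O1 drops to a single bond.

What is new in the product: B5 bears three oxygens, the two methoxy oxygens and O1. O1 bridges B5 and C8. C6 is a methylene end, free of boron and double-bonded to C8, which still carries the cyclopentyl group.

Counted from the reactant at its lowest located minimum: electronic energies, gas phase, geometries from B3LYP-D3(BJ)/def2-SVP throughout. 29.0 kcal/mol at B3LYP-D3(BJ)/def2-SVP, 26.6 kcal/mol at ωB97M-V/def2-TZVP: this step's barrier moves by -2.4 kcal/mol between the two. Over 50 steps of the class, computed alike, that change has a median of -1.9 kcal/mol; its middle eight tenths run from -2.9 kcal/mol to -0.8 kcal/mol: this step lies inside that span. What to allow for on a next step of this class computed alike: 1.1 kcal/mol around the barrier at B3LYP-D3(BJ)/def2-SVP with the class's median added, as in eight of ten or more of these steps. This step's own sum, 27.1 kcal/mol, misses its barrier at ωB97M-V/def2-TZVP by 0.5 kcal/mol: within the allowance; without the median added the miss is 2.4 kcal/mol; this step is itself among the 50 steps counted.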